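`C[Si](C)(C)[CH:2]=[N+:4]=[N-:8].C[C:1]#[C:9]Br>>C[Si](C)(C)[C@H:2]1[N:4]=[N:8][C:1](C)=[C:9]1Br`

`COC(=O)[CH:2]=[N+:4]=[N-:8].C[C:1]#[C:9]Br>>COC(=O)[C@H:2]1[N:4]=[N:8][C:1](C)=[C:9]1Br`

The two reactions shown share their class: either one, taken from left to right as drawn, is a 1,3-dipolar cycloaddition of a diazo compound to an alkyne.

The alkyne on the left-hand side is the same in both reactions: its triple bond joins C1, which carries a methyl group, to C9, which carries the bromine. The diazo unit is also common to both, a chain C2, N4, N8 with C2 double-bonded to N4, N4 double-bonded to N8, a positive formal charge on N4 and a negative one on N8. Each right-hand side is a single molecule, a ring of five atoms that runs C2, N4, N8, C1, C9 and back to C2. Two new bonds close this ring, C2-C9 and N8-C1. C2-N4 drops to a single bond, and C9-C1 drops to a double bond. The formal charges on N4 and N8 are gone. Between the labelled atoms, no bond is gone entirely. The one group that is changed is the substituent on C2: a trimethylsilyl group, bound through silicon, in the trimethylsilyl member, and a methoxycarbonyl group, bound through its carbonyl carbon, in the methoxycarbonyl member. On the left-hand side this group sits on C2, an end of the diazo chain; on the right-hand side it sits on C2 again, now a ring atom bonded to N4 and C9. On each side it stands directly on an atom whose bonds change.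

Both reaction energies are defined alike: the difference between the separate, relaxed molecules of the two sides, with the left-hand side subtracted; two reaction energies within 1.0 kcal/mol of each other are too close to call; otherwise the more negative one is named as the lower; only the level changes; the reaction energies stay electronic and in the gas phase; at neither level is a structure relaxed again: reactants and products stand as optimised at B3LYP-D3(BJ)/def2-SVP. The trimethylsilyl member has a reaction energy of -60.7 kcal/mol at B3LYP-D3(BJ)/def2-SVP, the methoxycarbonyl member one of -49.3 kcal/mol; the trimethylsilyl member's reaction energy is the lower of the two, by 11.4 kcal/mol. The trimethylsilyl member's reaction energy at B3LYP-D3(BJ)/def2-TZVP amounts to -55.1 kcal/mol, the methoxycarbonyl member's to -44.7 kcal/mol, so that the trimethylsilyl member lies 10.4 kcal/mol lower. Subtracting the trimethylsilyl member's reaction energy from the methoxycarbonyl member's gives the energy of a formal exchange: the methoxycarbonyl member's reaction forwards, the trimethylsilyl member's backwards. On going from B3LYP-D3(BJ)/def2-SVP to B3LYP-D3(BJ)/def2-TZVP the reaction energy of the trimethylsilyl member shifts by +5.6 kcal/mol, the one of the methoxycarbonyl member by +4.6 kcal/mol; the difference between the two changes by 1.0 kcal/mol, from +11.4 kcal/mol to +10.4 kcal/mol. Within the class (329 counted pairs from 315 reactions), one reaction energy shifts by 5.2 kcal/mol and a pair's difference by 0.6 kcal/mol (median sizes); in eight pairs out of ten the difference changes by 1.2 kcal/mol at most; ranking is possible at B3LYP-D3(BJ)/def2-SVP for 261 pairs: at B3LYP-D3(BJ)/def2-TZVP the ranking comes out the same in 228, opposite in 3, too close to call in 30; this pair was itself counted. For one more pair from the class, no correction is applied: the difference at B3LYP-D3(BJ)/def2-SVP is taken over at B3LYP-D3(BJ)/def2-TZVP, and eight times out of ten that misses by 1.2 kcal/mol or less; the ranking is kept in 228 of 261 ranked pairs; single reaction energies are shifted at least twice as much, 5.2 kcal/mol against 0.6 kcal/mol in the median; the counts compare one setting with the other and give no verdict on either level. For this pair the rule is off by 1.0 kcal/mol, a miss within the 1.2 kcal/mol that covers eight pairs in ten; the trimethylsilyl member stays the lower member, at B3LYP-D3(BJ)/def2-SVP and at B3LYP-D3(BJ)/def2-TZVP.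

How often such an estimate holds was counted on some computed cases of the class; for further cases it may hold less often.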